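`C[O:3][C:1](=O)[NH:8][CH2:7]O`

A methoxy group on the carbonyl carbon C1 and a hydroxymethyl group on the nitrogen N8 mark the reacting part of the reactant in `C[O:3][C:1](=O)[NH:8][CH2:7]O>>C[O:3][CH2:7]O.O=[C:1]=[NH:8]`. A carbon-oxygen bond forms, a carbon-nitrogen bond breaks, a carbon-oxygen bond breaks and a carbon-nitrogen single bond becomes a double bond: this step and the other members of its class, steps that start from one molecule, taken from two public data sets and computed anew, share this pattern of bonds. Membership goes by the changing bonds and by which of them share an atom, not by what else the molecule bears; the largest member has 10 non-hydrogen atoms. The reactant is methyl N-(hydroxymethyl)carbamate, in which C1 carries the carbonyl oxygen, the methoxy oxygen O3 and N8. N8 bears one hydrogen and links C1 to the methylene carbon C7, and C7 carries a hydroxyl group and two hydrogens. O3 bears the methyl group and is the atom that changes its carbon partner: C1-O3 breaks and C7-O3 forms. C7-N8 breaks in the same step, which separates the methylene carbon from the nitrogen. N8-C1 rises to a double bond. At the saddle point, C7, N8, C1 and O3 form a ring of four atoms. Two molecules result from the one reactant. In methoxymethanol, C7 now bears O3 and the hydroxyl group. In isocyanic acid, C1 is double-bonded to N8 and to its oxygen, and N8 bears one hydrogen. In this class one molecule passes through the saddle point; its barriers here are measured from the minimum at the reactant end of the path, at B3LYP-D3(BJ)/def2-SVP, gas phase, on that level's own geometries and harmonic frequencies. To the electronic barrier is added the change in zero-point energy, the energy that a molecule's vibrations keep even at absolute zero. In electronic energy the barrier is 81.0 kcal/mol, with zero-point energy 77.9 kcal/mol: this step's correction comes to -3.1 kcal/mol. Counted over 134 of the class's steps, the correction has a median of -3.2 kcal/mol; the middle four fifths reach from -4.0 kcal/mol to -2.3 kcal/mol; the step told here lies inside that range. A margin of 0.9 kcal/mol around the electronic barrier less 3.2 kcal/mol took in at least four in five of these steps: keep it for a further step. Checked on this step itself: 77.8 kcal/mol from the rule, 77.9 kcal/mol from the calculation, a distance of 0.1 kcal/mol, inside the margin.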